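I start with the drawing: `CCC[C:6]([CH:3]=[CH2:1])=[CH2:9].O=C[CH:2]=[CH2:5]>>CCC[C:6]1=[CH:3][CH2:1][CH2:5][C@H:2](C=O)[CH2:9]1`. C6 carries the propyl chain and is bonded to C3 and C9. C3 carries one hydrogen. C1 and C9 are bare methylene ends. On the other molecule, C2 carries the formyl group and C5 is a bare methylene end. The step drawn here, read from left to right, is a Diels-Alder reaction.

Now the bonds. Two bonds form: C1-C5 and C9-C2. C3-C6 rises to a double bond. C1-C3 drops to a single bond. C6-C9 drops to a single bond. C5-C2 drops to a single bond. The product holds a six-membered ring, with the formyl group on C2 and the propyl chain on C6. The transition state in front of me is exo, with the formyl group s-cis to the reacting C5-C2 double bond.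

What is open? How high is the barrier of this saddle point? And which number do I call the barrier, once the kind of energy and the starting point can both change?

I fix my convention now: the setting, unless another is named: electronic energy, ωB97M-V/def2-TZVP//B3LYP-D3(BJ)/def2-SVP, the gas phase, with a barrier measured from the separated molecules. On that footing I write down a barrier of 17.5 kcal/mol above the separated molecules, in electronic energy at ωB97M-V/def2-TZVP//B3LYP-D3(BJ)/def2-SVP in the gas phase.

I go through the kinds of energy one at a time. With zero-point energy I have a barrier of 19.4 kcal/mol above the separated molecules, in electronic energy with zero-point energy at ωB97M-V/def2-TZVP//B3LYP-D3(BJ)/def2-SVP in the gas phase. The barrier, counted from the separated molecules, rises by 1.9 kcal/mol when electronic energy with zero-point energy takes the place of electronic energy at B3LYP-D3(BJ)/def2-SVP in the gas phase. Enthalpy is next, and I note a barrier of 18.6 kcal/mol above the separated molecules, in enthalpy at ωB97M-V/def2-TZVP//B3LYP-D3(BJ)/def2-SVP in the gas phase. Then free energy, where I find a barrier of 31.7 kcal/mol above the separated molecules, in free energy (harmonic, 1 atm) at ωB97M-V/def2-TZVP//B3LYP-D3(BJ)/def2-SVP in the gas phase. The barrier, counted from the separated molecules, rises by 14.2 kcal/mol when free energy (harmonic, 1 atm) takes the place of electronic energy at B3LYP-D3(BJ)/def2-SVP in the gas phase.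

Now the low modes. The treatment after Grimme gives each vibration an entropy between that of a harmonic oscillator and that of a free rotor, closer to the rotor the softer the vibration, while zero-point energy and enthalpy stay harmonic. With it I have a barrier of 32.5 kcal/mol above the separated molecules, in free energy (low modes after Grimme, 1 atm) at ωB97M-V/def2-TZVP//B3LYP-D3(BJ)/def2-SVP in the gas phase.

The standard state comes next. In the harmonic treatment I note a barrier of 29.8 kcal/mol above the separated molecules, in free energy (harmonic, 1 M) at ωB97M-V/def2-TZVP//B3LYP-D3(BJ)/def2-SVP in the gas phase. With the low modes after Grimme I note a barrier of 30.6 kcal/mol above the separated molecules, in free energy (low modes after Grimme, 1 M) at ωB97M-V/def2-TZVP//B3LYP-D3(BJ)/def2-SVP in the gas phase.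

So far my zero has been the separated molecules. How far apart do the two zeros lie? Counted from the complex of the two partners the barrier in electronic energy at B3LYP-D3(BJ)/def2-SVP in the gas phase is 1.9 kcal/mol higher than counted from the separated molecules. One caution: in a basis of this size each partner borrows the other's basis functions once the two are close, which lowers the complex and the transition state by a few kcal/mol against the separated molecules (basis-set superposition).

I take the complex as my zero now. The climb from it comes out as a barrier of 17.9 kcal/mol above the complex of the two partners, in electronic energy at ωB97M-V/def2-TZVP//B3LYP-D3(BJ)/def2-SVP in the gas phase. In free energy I have a barrier of 22.0 kcal/mol above the complex of the two partners, in free energy (harmonic, 1 atm) at ωB97M-V/def2-TZVP//B3LYP-D3(BJ)/def2-SVP in the gas phase. With the low modes after Grimme I have a barrier of 21.0 kcal/mol above the complex of the two partners, in free energy (low modes after Grimme, 1 atm) at ωB97M-V/def2-TZVP//B3LYP-D3(BJ)/def2-SVP in the gas phase.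

Where does the step lead? The step shows a reaction energy that comes to -38.2 kcal/mol between the minima at the two ends of the path, in electronic energy at B3LYP-D3(BJ)/def2-SVP in the gas phase. It also shows a reaction energy that comes to -40.0 kcal/mol between the minima at the two ends of the path, in electronic energy at ωB97M-V/def2-TZVP//B3LYP-D3(BJ)/def2-SVP in the gas phase.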